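`C=[C:2]=[C:1]([OH:8])[CH:6]=[C:5]=[NH:4]`

What has to change here? C5-O8 forms and O8-C1 breaks: the hydroxyl group leaves C1 and ends on C5, with C6 as the one carbon between them. That is what the labelled equation `C=[C:2]=[C:1]([OH:8])[CH:6]=[C:5]=[NH:4]>>[H]/[N:4]=[C:5](\[OH:8])[CH:6]=[C:1]=[C:2]=C` says. In the reactant `C=[C:2]=[C:1]([OH:8])[CH:6]=[C:5]=[NH:4]` the oxygen stands on C1, which is also joined to C2 and to C6; C5 carries a double bond to N4 and another to C6. In the product `[H]/[N:4]=[C:5](\[OH:8])[CH:6]=[C:1]=[C:2]=C` the oxygen stands on C5.

What goes along with the shift of the oxygen? C5-C6 drops to a single bond. C6-C1 rises to a double bond. C1 then holds two double bonds, one to C6 and one to C2, and the carbon chain from C6 to the methylene end is a row of double bonds.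

Which atoms are tied up at the saddle point? Four of the labelled atoms form a ring there, and a bond that is drawn alike on both sides and changes only in its computed order lies outside that ring. The atoms through which the oxygen passes are O8, C1, C6 and C5.

How high is the saddle point, and what does a sceptic need to know in order to read the number? From where it is counted, in which kind of energy, in which medium, and with which method the structures were found. The convention is this: barriers are counted from the minimum at the reactant end of the path; unless something else is named they are given in electronic energy, in the gas phase, at B3LYP-D3(BJ)/def2-SVP.

With that settled, the step has a barrier of 53.6 kcal/mol in electronic energy above the minimum at the reactant end of the path at B3LYP-D3(BJ)/def2-SVP in the gas phase. Where does the path end? It ends with a reaction energy of -12.1 kcal/mol in electronic energy between the minima at the two ends of the path at B3LYP-D3(BJ)/def2-SVP in the gas phase.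

How does the number depend on the method? The saddle point and both minima are kept as optimised, and the energies are taken anew on them. Start with the dispersion term left out, which yields a barrier of 53.8 kcal/mol in electronic energy above the minimum at the reactant end of the path at B3LYP/def2-SVP//B3LYP-D3(BJ)/def2-SVP in the gas phase. As for the term itself, at B3LYP-D3(BJ)/def2-SVP, in electronic energy, the D3(BJ) dispersion term moves the barrier, counted from the minimum at the reactant end of the path, by 0.2 kcal/mol, which counts as about the same. For the two ends the same treatment returns a reaction energy of -12.0 kcal/mol in electronic energy between the minima at the two ends of the path at B3LYP/def2-SVP//B3LYP-D3(BJ)/def2-SVP in the gas phase.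

What of another functional and another basis set at once? Here the calculation finds a barrier of 59.0 kcal/mol in electronic energy above the minimum at the reactant end of the path at M06-2X/def2-TZVP//B3LYP-D3(BJ)/def2-SVP in the gas phase. The two ends are separated by a reaction energy of -10.6 kcal/mol in electronic energy between the minima at the two ends of the path at M06-2X/def2-TZVP//B3LYP-D3(BJ)/def2-SVP in the gas phase. As to the size of the shift, set against B3LYP-D3(BJ)/def2-SVP, M06-2X/def2-TZVP//B3LYP-D3(BJ)/def2-SVP raises the barrier, counted from the minimum at the reactant end of the path, by 5.4 kcal/mol, both in electronic energy in the gas phase.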